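`o1[cH:2][cH:7][cH:8][cH:6]1.O=C(C(F)(F)F)[CH:3]=[CH2:4]`

Let us start with what stands on the board. The diene is furan, `[cH:8]1[cH:7][cH:2]o[cH:6]1`: C2 and C6 flank the ring oxygen, and C7 and C8 complete the ring. The dienophile has a methylene end, C4, and a carbonyl group on C3. In one member that group is trifluoroacetyl, `C=CC(=O)C(F)(F)F`; in the other it is formyl, `C=CC=O`. Drawn out with labels, the trifluoroacetyl member is `o1[cH:2][cH:7][cH:8][cH:6]1.O=C(C(F)(F)F)[CH:3]=[CH2:4]>>O=C(C(F)(F)F)[C@@H:3]1[C@H:6]2O[C@H:2]([CH:7]=[CH:8]2)[CH2:4]1`. Two bonds form, C2-C4 and C6-C3. The carbonyl carbon is bonded to C3, an atom that takes on a new bond. The change itself sits on that carbonyl carbon, one bond away from C3: a hydrogen in the formyl member, a trifluoromethyl group in the trifluoroacetyl member.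

What should that swap do? The forecaster reasoned that the trifluoromethyl group would pull strongly through the carbonyl into the alkene. It expected the empty orbital of the dienophile to lie lower as a result. The forecaster argued that this orbital would then interact more strongly with the filled orbital of furan. The forecaster judged that this inductive pull should outweigh any loss of conjugation. The forecaster expected the trifluoroacetyl member to have the lower barrier, and it guessed a definite gap between the two.

The level is ωB97M-V/def2-TZVP//B3LYP-D3(BJ)/def2-SVP in the gas phase, the energies are given in electronic energy and a barrier is counted from the separated molecules, unless something else is named. On the direction of the effect, the blind forecast that the trifluoroacetyl member would have the lower barrier holds: the barrier in electronic energy above the separated molecules at ωB97M-V/def2-TZVP//B3LYP-D3(BJ)/def2-SVP in the gas phase for the formyl member, 18.1 kcal/mol, is higher than that for the trifluoroacetyl member, 12.6 kcal/mol. The blind forecast of 2.5 kcal/mol for the gap by which the trifluoroacetyl member would lie below the other, both barriers taken in electronic energy above the separated molecules at ωB97M-V/def2-TZVP//B3LYP-D3(BJ)/def2-SVP in the gas phase, came out 3.0 kcal/mol too small. Stated from one member to the other, in the calculation the barrier in electronic energy above the separated molecules at ωB97M-V/def2-TZVP//B3LYP-D3(BJ)/def2-SVP in the gas phase of the trifluoroacetyl member lies 5.5 kcal/mol below that of the formyl member.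

Now we turn to the two transition states. By bond order is meant the Wiberg bond order in the IAO basis, at B3LYP-D3(BJ)/def2-SVP. The group we changed sits on C3. The bond to ask about next is C6-C3. In the optimised structures, C6-C3 at the transition state of the trifluoroacetyl member, 2.76 Å, is longer than that bond at the transition state of the formyl member, 2.59 Å. The other forming bond is C2-C4, at the methylene end of the dienophile. The two members are about the same in the C2-C4 distance and the mean share of their change in bond order that the two forming bonds have made, all at the transition state. Within each member we can now set the two forming bonds against each other. At the transition state of the formyl member, C6-C3 is less advanced than C2-C4, and C2-C4 is further along than C6-C3 at the transition state of the trifluoroacetyl member.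

How evenly do the two forming bonds change? As computed, the synchronicity at the transition state of the formyl member, 0.55, is larger than that at the transition state of the trifluoroacetyl member, 0.41. And where does the step end? Here the calculation has it that the reaction energy in electronic energy between the separate, relaxed molecules of the two sides at ωB97M-V/def2-TZVP//B3LYP-D3(BJ)/def2-SVP in the gas phase for the trifluoroacetyl member, -14.1 kcal/mol, is lower than that for the formyl member, -11.5 kcal/mol.

Which way does the barrier go with the C6-C3 distance at the transition state?

In this pair the lower barrier in electronic energy above the separated molecules at ωB97M-V/def2-TZVP//B3LYP-D3(BJ)/def2-SVP in the gas phase goes with the longer C6-C3 distance at the transition state.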